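What does this oxete with a pyridine ring on it do when it opens, and what is its barrier?

Start with the drawing: `c1cncc([C@H:6]2[CH:9]=[CH:1][O:8]2)c1>>c1cncc(/[CH:6]=[CH:9]\[CH:1]=[O:8])c1`. On the left, C6 carries one hydrogen and a pyridine ring, joined through the carbon meta to the ring nitrogen, and C6 is a stereocentre. The four-membered ring holds C6, C9, C1 and O8. C9 and C1 each carry one hydrogen and share the double bond, and C1 is bonded to O8.

The step drawn here, read from left to right, is a four-electron ring opening of a 2H-oxete.

On the right stands an open-chain unsaturated aldehyde. O8-C6 breaks. O8-C1 rises to a double bond, and C1 with its hydrogen becomes the aldehyde carbon. C9-C6 rises to a double bond, and C1-C9 drops to a single bond. The pyridine ring and the aldehyde group stand cis across C9-C6 as drawn, and C6, now an alkene carbon, is no longer a stereocentre.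

Barriers are heights above the reactant at its lowest located minimum; nothing was optimised in a solvent model: the gas-phase geometries are kept, and the energy in such a model is computed on them as they are; all barriers rest on electronic energies from B3LYP-D3(BJ)/def2-SVP. This step has a barrier of 22.7 kcal/mol in a conductor-like polarizable continuum model of acetonitrile and one of 23.1 kcal/mol in the SMD (solvation model based on density) continuum model of acetonitrile; the shift with the change of model is +0.4 kcal/mol. Taking the 318 counted steps of the class together, the shift of the barrier has +0.3 kcal/mol as its median and +0.1 kcal/mol to +0.5 kcal/mol as the span of eight in ten; this step is one of the counted; it lies within that span. Where a further step of this class comes in, to get the barrier in the SMD model of acetonitrile, add 0.3 kcal/mol to the one in the conductor-like model of acetonitrile, plus or minus 0.2 kcal/mol, the span's greatest distance from the median; what the margin covers is the shift's spread among the counted steps, not a model's error; more than half of the median shift is margin here (0.2 kcal/mol of 0.3 kcal/mol): the direction carries to a further step, the size much less so. Worked through for this step, 22.7 kcal/mol plus 0.3 kcal/mol equals 23.0 kcal/mol, while the SMD model of acetonitrile gives 23.1 kcal/mol, and that leaves 0.1 kcal/mol, inside the margin; without the 0.3 kcal/mol of the rule the gap is 0.4 kcal/mol.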